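`C[n:6]1[n:5][n:8][c:1](-c2ncco2)[n:2]1`

The question is what the barrier of this step amounts to, given that one saddle point can be quoted as several numbers.

The ring of the reactant has five atoms, four nitrogens and one carbon. A methyl group sits on N6, and C1 carries an oxazole ring through the carbon that lies between the oxygen and the nitrogen of that ring. N6 has N2 and N5 as ring neighbours, and C1 has N2 and N8. The whole reaction reads `C[n:6]1[n:5][n:8][c:1](-c2ncco2)[n:2]1>>C[N-:6][N+:2]#[C:1]c1ncco1.[N:5]#[N:8]`. As drawn, from left to right, this step is a loss of dinitrogen from a 2,5-disubstituted tetrazole to a nitrile imine.

Reading the two sides against each other, C1-N8 and N6-N5 break. N5 and N8 leave as a separate molecule of dinitrogen, with a triple bond between them. The remaining chain runs from the methyl group through N6 and N2 to C1, which keeps the oxazole ring. As drawn, N6 bears a formal negative charge, N2 a formal positive charge, and a triple bond joins N2 to C1.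

Three questions are open. How high does the saddle point lie above the reactant? How much does that number move when the geometries stay and the level of theory changes? And where, in energy, does the path end?

For the energies, the level is ωB97M-V/def2-TZVP//B3LYP-D3(BJ)/def2-SVP in the gas phase and the energies are given in electronic energy, unless something else is named; a barrier is counted from the reactant at its lowest located minimum. In the calculation, the step has a barrier in electronic energy above the reactant at its lowest located minimum at ωB97M-V/def2-TZVP//B3LYP-D3(BJ)/def2-SVP in the gas phase that comes to 51.9 kcal/mol.

Next comes the level of theory, with the geometries held. Keeping the structures of the saddle point and of the minima on both sides as B3LYP-D3(BJ)/def2-SVP gave them, the barrier in electronic energy above the reactant at its lowest located minimum in the gas phase is 43.5 kcal/mol at B3LYP-D3(BJ)/def2-SVP, 53.3 kcal/mol at M06-2X/6-31G(d), 51.2 kcal/mol at M06-2X/def2-TZVP, 50.3 kcal/mol at PBE0-D3(BJ)/def2-TZVP and 51.9 kcal/mol at ωB97M-V/def2-TZVP. Each shift is now counted against the level that produced the geometries. For the first comparison, going from B3LYP-D3(BJ)/def2-SVP to M06-2X/6-31G(d)//B3LYP-D3(BJ)/def2-SVP, in electronic energy in the gas phase, raises the barrier, counted from the reactant at its lowest located minimum, by 9.8 kcal/mol. For the second, going from B3LYP-D3(BJ)/def2-SVP to M06-2X/def2-TZVP//B3LYP-D3(BJ)/def2-SVP, in electronic energy in the gas phase, raises the barrier, counted from the reactant at its lowest located minimum, by 7.7 kcal/mol. For the third, going from B3LYP-D3(BJ)/def2-SVP to PBE0-D3(BJ)/def2-TZVP//B3LYP-D3(BJ)/def2-SVP, in electronic energy in the gas phase, raises the barrier, counted from the reactant at its lowest located minimum, by 6.8 kcal/mol.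

The last question is where the step leads. The step has a reaction energy of 21.8 kcal/mol in electronic energy between the minima at the two ends of the path at B3LYP-D3(BJ)/def2-SVP in the gas phase. The step has a reaction energy of 24.2 kcal/mol in electronic energy between the minima at the two ends of the path at ωB97M-V/def2-TZVP//B3LYP-D3(BJ)/def2-SVP in the gas phase.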